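What bonds change in the step `c1coc(/[CH:5]=[CH:4]\[CH2:8][N:7]=[N+:9]=[N-:6])c1>>c1coc([C@@H:5]([N:6]=[N+:9]=[N-:7])[CH:4]=[CH2:8])c1`, and how high is its barrier? The bond N6-C5 has to be made and the bond N7-C8 has to be broken. The step drawn here, read from left to right, is a [3,3]-sigmatropic shift of an allylic azide (Winstein rearrangement). The reactant has a three-carbon chain: C8 is a methylene carbon, C4 bears one hydrogen, and C5 bears one hydrogen and a furan ring, joined through the ring carbon next to the oxygen. C4-C5 is the double bond of the chain, drawn with C8 and the furan ring cis. The azide group is bound to C8 through N7 and runs on through N9 to the end nitrogen N6; N9 carries the positive formal charge and N6 the negative one. In the step, N6 attaches to C5, the other end of the chain, and N7 leaves C8. C4-C5 drops to a single bond and C8-C4 rises to a double bond. The product has a new vinyl group, C4 and C8, on C5, and C5 is a stereocentre bearing the furan ring, one hydrogen and the azide through N6, whose end atom N7 now carries the negative formal charge. Gas phase, electronic energies, barriers from the reactant at its lowest located minimum; the geometries come from B3LYP-D3(BJ)/def2-SVP. The barrier of this step: 26.6 kcal/mol at B3LYP-D3(BJ)/def2-SVP; 29.3 kcal/mol at ωB97M-V/def2-TZVP; the move, +2.7 kcal/mol. Its class, 71 steps computed alike, has a median of +2.5 kcal/mol for that change, with eight of ten from +2.1 kcal/mol to +3.3 kcal/mol: this step lies inside that span. To estimate the barrier at ωB97M-V/def2-TZVP of a next step computed alike, take its barrier at B3LYP-D3(BJ)/def2-SVP, add the median of the class and keep 0.8 kcal/mol as allowance; eight of ten or more of the counted steps lay inside. Left as it stands, this step's 26.6 kcal/mol at B3LYP-D3(BJ)/def2-SVP lies 2.7 kcal/mol from its barrier at ωB97M-V/def2-TZVP; the class's median added gives a sum of 29.1 kcal/mol, 0.2 kcal/mol away: within the allowance. This step belongs to the 71 steps counted.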